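How high is the barrier of the step below at the level of its optimised geometries, and how far does that barrier differ at other levels on those geometries?

The step is `C[C@H:9]1[CH:3]=[C:5](C(F)F)[CH2:6][S:8]1(=O)=O>>C/[CH:9]=[CH:3]/[C:5](C(F)F)=[CH2:6].O=[S:8]=O`. In the ring as drawn, C9 carries a methyl group and a hydrogen and is bonded to S8, which carries two oxygen atoms. C6 is a methylene group, also bonded to S8. Its neighbour C5 carries the difluoromethyl group, and C3, with one hydrogen, is joined to C5 by a double bond. The ring has five atoms: S8, C9, C3, C5 and C6. On the right-hand side S8 stands in a separate molecule with its two oxygen atoms, so C9-S8 and C6-S8 must break. C9-C3 rises to a double bond, C5-C6 rises to a double bond, and C3-C5 drops to a single bond. The step drawn here, read from left to right, is a cheletropic loss of sulfur dioxide from a 3-sulfolene to a diene.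

The saddle point and the minima on both sides were optimised at B3LYP-D3(BJ)/def2-SVP, and every other level here is a single point on those geometries. Three questions are open. What does it cost to reach the saddle point at the geometry's own level? What does each single point give for the same step? By how much does each differ from the geometry's own level?

Unless something else is named, an energy here is an electronic energy at B3LYP-D3(BJ)/def2-SVP in the gas phase, and a barrier is counted from the reactant at its lowest located minimum. The calculation finds a 19.2 kcal/mol barrier in electronic energy above the reactant at its lowest located minimum at B3LYP-D3(BJ)/def2-SVP in the gas phase.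

Four single points answer the second question. The first has a 21.1 kcal/mol barrier in electronic energy above the reactant at its lowest located minimum at B3LYP/6-31G(d)//B3LYP-D3(BJ)/def2-SVP in the gas phase. The second returns a 23.6 kcal/mol barrier in electronic energy above the reactant at its lowest located minimum at B3LYP-D3(BJ)/def2-TZVP//B3LYP-D3(BJ)/def2-SVP in the gas phase. The third yields a 32.5 kcal/mol barrier in electronic energy above the reactant at its lowest located minimum at ωB97M-V/def2-TZVP//B3LYP-D3(BJ)/def2-SVP in the gas phase. The fourth comes out with a 32.2 kcal/mol barrier in electronic energy above the reactant at its lowest located minimum at ωB97X-D/def2-TZVP//B3LYP-D3(BJ)/def2-SVP in the gas phase.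

Now the two sides of the step: the ring on the left, the diene and sulfur dioxide on the right. These two sides stand apart by a reaction energy in electronic energy between the separate, relaxed molecules of the two sides at B3LYP-D3(BJ)/def2-SVP in the gas phase that comes to 7.9 kcal/mol. The first single point has a reaction energy in electronic energy between the separate, relaxed molecules of the two sides at B3LYP/6-31G(d)//B3LYP-D3(BJ)/def2-SVP in the gas phase that comes to 3.4 kcal/mol. The second returns a reaction energy in electronic energy between the separate, relaxed molecules of the two sides at B3LYP-D3(BJ)/def2-TZVP//B3LYP-D3(BJ)/def2-SVP in the gas phase that comes to 12.0 kcal/mol. The third yields a reaction energy in electronic energy between the separate, relaxed molecules of the two sides at ωB97M-V/def2-TZVP//B3LYP-D3(BJ)/def2-SVP in the gas phase that comes to 16.7 kcal/mol. The fourth comes out with a reaction energy in electronic energy between the separate, relaxed molecules of the two sides at ωB97X-D/def2-TZVP//B3LYP-D3(BJ)/def2-SVP in the gas phase that comes to 16.4 kcal/mol.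

That leaves the third question, taken in the same order for the saddle point. For the first single point, set against B3LYP-D3(BJ)/def2-SVP, B3LYP/6-31G(d)//B3LYP-D3(BJ)/def2-SVP raises the barrier, counted from the reactant at its lowest located minimum, by 1.9 kcal/mol, both in electronic energy in the gas phase. For the second, set against B3LYP-D3(BJ)/def2-SVP, B3LYP-D3(BJ)/def2-TZVP//B3LYP-D3(BJ)/def2-SVP raises the barrier, counted from the reactant at its lowest located minimum, by 4.4 kcal/mol, both in electronic energy in the gas phase. For the third, set against B3LYP-D3(BJ)/def2-SVP, ωB97M-V/def2-TZVP//B3LYP-D3(BJ)/def2-SVP raises the barrier, counted from the reactant at its lowest located minimum, by 13.4 kcal/mol, both in electronic energy in the gas phase. For the fourth, set against B3LYP-D3(BJ)/def2-SVP, ωB97X-D/def2-TZVP//B3LYP-D3(BJ)/def2-SVP raises the barrier, counted from the reactant at its lowest located minimum, by 13.0 kcal/mol, both in electronic energy in the gas phase.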